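The two reactants are propene, `C[CH:4]=[CH2:9]`, and a three-membered nitrogen ring, `C=[C:8]1N[C:5]1(CO)[NH2:1]`. In propene, C4 carries the methyl group and C9 is the methylene end of the double bond. In the ring compound, C8 is a ring carbon that bears an exocyclic methylene group and is bonded to the ring nitrogen and to C5. The other ring carbon, C5, bears a hydroxymethyl group and the amino nitrogen N1, and H1 is one of the hydrogens on N1. The product is a single open-chain molecule, `[H]/[N:1]=[C:5](/CO)N[C:8](=C)[CH:4](C)[CH3:9]`.

Setting the two sides next to each other gives the list of changes. C4-C8 forms and C9-H1 forms, which ties propene to the former ring carbon and turns C9 into a methyl carbon. N1-H1 breaks and C5-C8 breaks, so the three-membered ring is open in the product. C5-N1 rises to a double bond and C4-C9 drops to a single bond. The atoms C9, C4, C8, C5, N1 and H1 form a ring of six at the saddle point. The exocyclic methylene on C8 and the bond from C8 to the former ring nitrogen are drawn the same on both sides.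

From the structures alone, the forecaster reasoned that opening the small ring should make the product side attractive. It reasoned that the two nitrogen atoms on C5 would stabilise positive character developing there as the ring opens. The forecaster judged propene a poor partner because it has no activating group, so the barrier was expected to be appreciable. The forecaster thought that ring opening and nitrogen support at C5 should keep that barrier below what an ordinary transfer of this kind would need. The forecaster argued that the cleavage of C5-C8 would be the easy part, so that bond was expected to be stretched a long way at the saddle point. The hydrogen transfer from N1 to C9 was expected to be the less advanced change, with C9-H1 still long.

How long are the four forming and breaking bonds at the saddle point? The geometry shows C9-H1 at 1.48 Å and C4-C8 at 2.26 Å and N1-H1 at 1.19 Å and C5-C8 at 1.91 Å at the transition state. On the ring bond: the forecast of 2.15 Å for C5-C8 is 0.24 Å longer than the calculated value. On the new bond to hydrogen: the forecast of 1.55 Å for C9-H1 is 0.07 Å longer than the calculated value and counts as a hit.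

How far each bond has changed is a question of bond orders, and the bond orders are of Wiberg's kind, in the IAO basis and the charges are IAO charges, at B3LYP-D3(BJ)/def2-SVP on the data set's geometries. For the ring bond, C5-C8 stands at 58% of its change in bond order at the transition state. For the two bonds to hydrogen, N1-H1 stands at 38% of its change in bond order, and C9-H1 stands at 34% of its change in bond order. For the new carbon-carbon bond, C4-C8 stands at 39% of its change in bond order. On the ring bond and the new bond to hydrogen: the blind forecast that C5-C8 would be further along than C9-H1 at the transition state holds: at the transition state, C5-C8 is further along than C9-H1. Over the whole set, on average the four forming and breaking bonds stand at 42% of their change in bond order at the transition state, and the transition state is central. The two bonds that only change order appear as C5-N1 with a bond order of 1.38 at the transition state and C4-C9 with a bond order of 1.45. Where does charge sit in the six-membered ring? The calculation gives 0.25 e on C5 and -0.46 e on N1, next to -0.41 e on C9.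

The energies come last, and barriers are counted from the separate reactants, each as the data set optimised it on its own; unless something else is named they are given in electronic energy, in the gas phase, at B3LYP-D3/TZVP. Bond orders and charges are ours, at B3LYP-D3(BJ)/def2-SVP on the geometries of the RGD1 data set; the energies are that set's own, at B3LYP-D3/TZVP; the set assigned the saddle point to this reaction with a trained classifier, and it reports no path followed from it at a DFT level. The calculation gives a barrier in electronic energy at B3LYP-D3/TZVP in the gas phase (above the separate reactants, each as the data set optimised it on its own) that comes to 48.0 kcal/mol. On the height of the barrier: the blind forecast of 28.0 kcal/mol for the barrier in electronic energy at B3LYP-D3/TZVP in the gas phase (above the separate reactants, each as the data set optimised it on its own) lies 20.0 kcal/mol under the calculated value. For the two sides the calculation gives a reaction energy in electronic energy at B3LYP-D3/TZVP in the gas phase (between the molecules of the two sides, each as the data set optimised it on its own) that comes to -56.8 kcal/mol. The way back from the open-chain product has a reverse barrier in electronic energy at B3LYP-D3/TZVP in the gas phase (above the product as the data set optimised it on its own) that comes to 104.7 kcal/mol.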